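Which groups sit on the reacting atoms of `COC(=O)N[C@H:3]1[CH:6]=[CH:4][CH:5]=[CH:9]1>>COC(=O)N[C:3]1=[CH:6][CH:4]=[CH:5][CH2:9]1`? On the left, C3 carries H3 and the nitrogen of a methyl carbamate group. That nitrogen also bears a hydrogen and the carbonyl carbon of the group. C3 has four single bonds and stands in a five-membered ring of carbon atoms. Its two ring neighbours, C6 and C9, each bear one hydrogen, and C4 and C5 each bear one hydrogen as well.

How are the ring atoms joined? Reading round the ring gives C3, C6, C4, C5, C9 and back to C3. On the left the double bonds stand at C6-C4 and C5-C9, and a single bond joins C4 to C5.

Where is H3 on the right? It stands on C9, which now bears two hydrogens and has single bonds to C3 and C5. C3 keeps its nitrogen and its two ring neighbours, and it has a double bond to C6. The hydrogen has passed from one ring carbon to the next one round.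

Which bonds change in this one step? H3-C9 forms and H3-C3 breaks. C3-C6 rises to a double bond, and C4-C5 rises to a double bond. C6-C4 drops to a single bond, and C5-C9 drops to a single bond. The ring stays closed with its five carbons in the same sequence, and the carbamate group is drawn alike on both sides.

How high is the barrier to this passage of H3 from C3 to C9?

Each number in a solvent rests on single points at the gas-phase geometries, in electronic energy at B3LYP-D3(BJ)/def2-SVP, and is set against the gas phase; the barrier is counted from the minimum at the reactant end of the path; up to 0.5 kcal/mol counts as about the same.

The calculation finds a barrier of 24.9 kcal/mol in the gas phase.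

In acetonitrile the conductor-like model lowers the barrier by 0.6 kcal/mol and SMD lowers it by 1.1 kcal/mol.

In toluene the conductor-like model lowers the barrier by 0.3 kcal/mol and SMD lowers it by 0.5 kcal/mol: both count as about the same as in the gas phase.

Acetonitrile and toluene leave the barrier about where the other does, 0.3 kcal/mol apart, both in the conductor-like model.

By charge is meant the IAO charge.

The named atoms are H3, the ring carbons C3 and C9 that it leaves and joins, and the ring carbons C6, C4 and C5; at them H3-C3 breaks, H3-C9 forms, C3-C6 and C4-C5 rise to double bonds, and C6-C4 and C5-C9 drop to single bonds.

The named atoms bear 0.27 e more charge, whatever its sign, at the transition state than at the reactant end of the path.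

Of every 100 steps computed alike whose named atoms bear over 0.10 e more charge, signs aside, at the transition state, acetonitrile in the conductor-like model lowers the barrier in 64, leaves it about the same in 20 and raises it in 16: this step is one of the 64 with the lower barrier; in SMD acetonitrile lowers this step's barrier.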